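`C[C:7]([CH:8]=[CH2:5])=[CH2:2].c1ccc([CH:3]=[S:1])cc1`

A single group differs between the two reactions: C3 bears a phenyl group in one member and a methyl group in the other. The phenyl member is drawn as `C[C:7]([CH:8]=[CH2:5])=[CH2:2].c1ccc([CH:3]=[S:1])cc1>>C[C:7]1=[CH:8][CH2:5][C@H:3](c2ccccc2)[S:1][CH2:2]1`, the methyl member as `C[C:7]([CH:8]=[CH2:5])=[CH2:2].C[CH:3]=[S:1]>>C[C:7]1=[CH:8][CH2:5][C@@H:3](C)[S:1][CH2:2]1`. In both, the diene is `[CH2:5]=[CH:8][C:7](=[CH2:2])C`. Reading the drawings, C5-C3 forms, C2-S1 forms, and a ring of six atoms closes. C3-S1 drops to a single bond, as do C5-C8 and C7-C2, while C8-C7 rises to a double bond. The changed group therefore stands on an atom that gains a bond. The other new bond, C2-S1, has S1, the neighbour of C3, as one of its ends.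

What has to be known? Do the two barriers differ at all, and by how much? Does the group touch the bond at its own carbon, or the one at the neighbouring sulfur? Where does each step end?

Unless something else is named, an energy here is an electronic energy at ωB97M-V/def2-TZVP on geometries from B3LYP-D3(BJ)/def2-SVP in the gas phase and a barrier is counted from the separated molecules. On the barrier itself, going from the methyl member to the phenyl member lowers the barrier in electronic energy above the separated molecules at ωB97M-V/def2-TZVP//B3LYP-D3(BJ)/def2-SVP in the gas phase by 1.4 kcal/mol, from 11.6 kcal/mol to 10.2 kcal/mol.

That number alone leaves the transition states unseen. The transition state of each member has a ring of six reacting atoms and is endo, the reference group being phenyl in one and methyl in the other. How far has each bond come there? The bond orders are of Wiberg's kind, in the IAO basis, at B3LYP-D3(BJ)/def2-SVP.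

Start at C3, where the group sits, with C5-C3: the two members are about the same in the mean share of their change in bond order that the two forming bonds have made, the share of its change in bond order that C5-C3 has made and the synchronicity, all at the transition state. For the methyl member alone, C5-C3 and C2-S1 are about equally far along at the transition state of the methyl member.

The bond at the neighbouring sulfur remains to be asked about. Has C2-S1 come as far in one member as in the other? The share of its change in bond order that C2-S1 has made at the transition state of the methyl member, 29%, is smaller than that at the transition state of the phenyl member, 37%.

And where do the structures stand on the path as a whole? The transition state is early in both members.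

Where does each step end? For the two products, the reaction energy in electronic energy between the separate, relaxed molecules of the two sides at ωB97M-V/def2-TZVP//B3LYP-D3(BJ)/def2-SVP in the gas phase for the methyl member, -43.5 kcal/mol, is lower than that for the phenyl member, -39.9 kcal/mol.

What do the barriers look like at the level of the geometries? The barrier in electronic energy above the separated molecules at B3LYP-D3(BJ)/def2-SVP in the gas phase for the methyl member, 5.4 kcal/mol, and that for the phenyl member, 4.6 kcal/mol, are about the same.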